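The question is which bonds the step below makes between its two molecules, and where that step stands in its class. As drawn in `C1C[N+:8]([O-:5])=[CH:3]C1.FC(F)(F)[N:6]=[CH2:2]>>FC(F)(F)[N:6]1[O:5][N:8]2CCC[C@H:3]2[CH2:2]1`, O5 sits on N8 with a negative formal charge, N8 carries the positive one, and C3, double-bonded to N8, bears one hydrogen and a ring methylene group; on the partner, the trifluoromethyl group sits on N6, and C2 is a methylene end double-bonded to N6. The step drawn here, read from left to right, is a 1,3-dipolar cycloaddition of a nitrone to an imine. This way round is one of two ways in which these two partners could add; calculation alone does not settle which way such partners take in an experiment. The nitrone `[O-:5][N+:8]1=[CH:3]CCC1` is a five-membered ring of one nitrogen and four carbons. The imine `[CH2:2]=[N:6]C(F)(F)F` has no ring. The product side holds one neutral molecule, `FC(F)(F)[N:6]1[CH2:2][C@@H:3]2CCC[N:8]2[O:5]1`, with two five-membered rings that share one bond. C3-C2 is a new bond, joining the ring carbon of the nitrone to the methylene end of the imine. O5-N6 is the second new bond, joining the nitrone oxygen to the nitrogen that bears the trifluoromethyl group. C3-N8 drops to a single bond, and C2-N6 drops to a single bond. The formal charges on N8 and O5 are gone. C3 is a stereocentre in the product as drawn. One set of geometries, optimised at B3LYP-D3(BJ)/def2-SVP, serves both levels; reaction energies are differences between the separate, relaxed molecules of the two sides; electronic energies in the gas phase are used throughout. From B3LYP/def2-SVP to B3LYP-D3(BJ)/def2-SVP this step's reaction energy goes from 8.9 kcal/mol to 2.9 kcal/mol: a shift of -6.0 kcal/mol. For this class (73 counted steps), the median shift is -7.5 kcal/mol and eight of ten fall between -8.5 kcal/mol and -6.2 kcal/mol; this step is not among those counted; it lies over that span. As to a further step of the class, take 7.5 kcal/mol off its reaction energy at B3LYP/def2-SVP to estimate the one at B3LYP-D3(BJ)/def2-SVP, give or take 1.3 kcal/mol (how far the span above reaches from its median); that margin is on the change of level alone. Applied to this step, the rule turns 8.9 kcal/mol into 1.4 kcal/mol (less 7.5 kcal/mol), against 2.9 kcal/mol at B3LYP-D3(BJ)/def2-SVP, a gap of 1.5 kcal/mol, outside the margin.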